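Both sides of this step hold the same atoms on the same bonds: a pyridine ring with its methyl group, an amide, a methylene, an ether oxygen, and a diaryl ketone with a bromine on its far ring. Only the turn about one bond separates them. Here it is on the board: `c1c(ccc(C(=O)c2ccccc2Br)c1)[O:2][CH2:7][C:5](=[O:3])[NH:1][c:4]1c(C)ccnc1`. We mark C5-N1, joining the carbonyl carbon to the amide nitrogen. The step is a rotation around the bond from carbon to nitrogen in an N-aryl amide. On the board, O3 and C7 sit on C5, while C4 and H1 sit on N1, and O2 hangs on C7. The source of both geometries and energies is OrbMol v2 (a neural network potential).

A forecaster saw a note on the starting form, the drawing and the kind of step, and no number. The forecaster reasoned that the barrier came mainly from breaking the overlap between the nitrogen lone pair and the carbonyl. It took the start for the usual secondary amide arrangement, helped by a contact between H1 and O2 and perhaps by a weak one between a ring hydrogen and O3. It judged that the end form, with the pyridyl ring opposite O3 and beside C7 and its aryloxy arm, lost that contact and gained crowding, though the ortho methyl let the ring turn aside, and it placed the end clearly uphill, further than for a plain anilide. It reasoned that the electron-poor pyridine competed only weakly for the lone pair and that the oxygen on C7 made the carbonyl a stronger acceptor, both keeping resonance strong. It added a little for the lost contact and took a little off for steric relief in the perpendicular geometry. At the saddle it pictured the nitrogen pyramidalising and resonance lost, with the axis stretching.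

Now the board fills with the calculation. The zero is the starting minimum, with gas-phase electronic energy, if nothing else is said. The step costs a barrier of 19.2 kcal/mol in electronic energy. One initial conformer lies behind the barrier. Beside it we write 18.2 kcal/mol as the free energy of activation at 298 K and one atmosphere (low modes after Grimme) and 17.7 kcal/mol in electronic energy for the reverse step. The step ends 1.5 kcal/mol above its start in electronic energy. In free energy at 298 K, end minus start is 1.5 kcal/mol. OrbMol v2 imitates ωB97M-V in def2-TZVPD.

We turn to the geometry and follow the atoms around the bond. The side of O3 is held by C4 in the first minimum and by H1 in the second minimum. We track that swap in two torsions. The torsion O3-C5-N1-H1 is about -175° in the first minimum, 69° at the saddle point and about 5° in the second minimum. The dihedral angle O3-C5-N1-C4 is about -5° in the first minimum, -66° in the transition state and about -175° in the second minimum. At the transition state C4 and H1 straddle the carbonyl plane and lean toward O3. Now we look along the axis itself. C5-N1 moves from 1.36 Å in the first minimum to 1.43 Å at the transition state and to 1.36 Å in the second minimum. The sum of the three bond angles at N1 moves from 359° through about 345° at the transition state to 360°. C5-O3 reads 1.20 Å at the transition state, against 1.21 Å in the first minimum and 1.22 Å in the second minimum. C5-C7 goes from 1.52 Å in the first minimum to 1.52 Å at the transition state and to 1.53 Å in the second minimum. Then we leave the amide core and look at the ether arm. The distance H1···O2 goes from 2.3 Å through 3.2 Å in the transition structure to 3.9 Å. C4-N1 turns as well on the way. Only one of the two ways over the top was computed.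

Finally we hold the forecast against these numbers. On the barrier in electronic energy the forecaster gave 18.0 kcal/mol, which is 1.2 kcal/mol too low. The guess of 5.0 kcal/mol for end minus start in electronic energy ended up 3.5 kcal/mol too high. For the axis at the transition state the guess, 1.43 Å, equals what was computed.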